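`C=C/[CH:8]=[CH:7]\[CH:3]=[CH:1]/[CH2:9]OC(C)(C)C>>C=C[CH2:8]/[CH:7]=[CH:3]\[CH:1]=[CH:9]\OC(C)(C)C`

`C=C/[CH:8]=[CH:7]\[CH:3]=[CH:1]/[CH2:9]C(F)(F)F>>C=C[CH2:8]/[CH:7]=[CH:3]\[CH:1]=[CH:9]\C(F)(F)F`

The pair shown is made of two reactions of a single class: from left to right as drawn, a [1,5]-sigmatropic hydrogen shift each time.

Both members are built on one open seven-carbon chain: an unlabelled vinyl end, then C8, C7, C3, C1 and C9. On the left-hand side of each reaction stands an open-chain triene in which C9 is a saturated carbon carrying H9, one further hydrogen and the varied group. On the right-hand side stands its isomer: the former H9 is bonded to C8, and C9 is an alkene carbon with one hydrogen and the varied group. H9-C8 forms and H9-C9 breaks. C9-C1 rises to a double bond. C3-C7 rises to a double bond. C1-C3 drops to a single bond. C7-C8 drops to a single bond. All of this is common to the two members.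

The one group that is changed is the group on C9: a tert-butoxy group, bonded through its oxygen, in the tert-butoxy member, and a trifluoromethyl group, bonded through its carbon, in the trifluoromethyl member. On both sides of each reaction that group stands on C9, an atom whose bonds change, and four bonds along the chain from C8.

A reaction energy is, for both members, the difference between the reactant and the product, each at its lowest located minimum, left-hand side subtracted from right-hand side; neither the kind of energy nor the level changes: each number is an electronic reaction energy at B3LYP-D3(BJ)/def2-SVP; the structures of reactants and products were optimised once, in the gas phase, and both media use them; a difference of 1.0 kcal/mol or less is too close to call; above that, the lower reaction energy is the more negative or less positive one.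

In the gas phase the reaction energy of the tert-butoxy member is -0.9 kcal/mol and that of the trifluoromethyl member 7.8 kcal/mol: a difference of 8.7 kcal/mol, and the tert-butoxy member lies lower.

The tert-butoxy member's reaction energy in a conductor-like polarizable continuum model of toluene amounts to -1.1 kcal/mol, the trifluoromethyl member's to 8.0 kcal/mol: the tert-butoxy member is lower in reaction energy by 9.1 kcal/mol.

Run the trifluoromethyl member's reaction forwards and the tert-butoxy member's backwards, on paper: the energy of that exchange is the trifluoromethyl member's reaction energy less the tert-butoxy member's.

The step from the gas phase to the conductor-like model of toluene changes the reaction energy of the tert-butoxy member by -0.2 kcal/mol and that of the trifluoromethyl member by +0.2 kcal/mol; with its sign, the difference is +8.7 kcal/mol before and +9.1 kcal/mol after the change, 0.4 kcal/mol apart.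

Within the class (146 counted pairs from 105 reactions), a pair's difference changes by a median of 0.2 kcal/mol, against 0.2 kcal/mol for a reaction energy alone, both as sizes; in eight pairs out of ten the change is 0.4 kcal/mol or less; for the 81 pairs that can be ranked in the gas phase, the ranking in the conductor-like model of toluene is the same in 71, reversed in none and too close to call in 10; this pair was itself counted.

If the pair is a new one of this class, the difference in the gas phase serves as the estimate in the conductor-like model of toluene, to within 0.4 kcal/mol eight times out of ten; in 71 of the 81 ranked pairs the lower member stays the same; single reaction energies are shifted no more than differences in this class: 0.2 kcal/mol against 0.2 kcal/mol in the median; the accuracy of the continuum model is not what these counts test.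

This pair's own difference changes by 0.4 kcal/mol between the two settings, within the rule's 0.4 kcal/mol; in the gas phase as in the conductor-like model of toluene, the lower reaction energy belongs to the tert-butoxy member.

How often such an estimate holds was counted on some computed cases of the class; for further cases it may hold less often.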